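Two bonds have to be made in `CO[C:9](=O)/[CH:3]=[N+:6](\C)[CH2-:1].C[C:2]#[C:8]C(F)(F)F>>CO[C:9](=O)[C@H:3]1[N:6](C)[CH2:1][C:8](C(F)(F)F)=[C:2]1C`: C3-C2 and C1-C8, and no bond is drawn as breaking. The step drawn here, read from left to right, is a 1,3-dipolar cycloaddition of an azomethine ylide to an alkyne. In the azomethine ylide `CO[C:9](=O)/[CH:3]=[N+:6](\C)[CH2-:1]`, C1 is a methylene carbon drawn with a minus sign, bonded to N6, which is drawn with a plus sign and bears a methyl group. N6 is doubly bonded to C3, and C3 carries one hydrogen and the ester group, whose carbonyl carbon is C9. The three atoms C1, N6 and C3 form the chain that adds across the alkyne, and its two ends are C1 and C3. In the alkyne `C[C:2]#[C:8]C(F)(F)F`, C2 and C8 are the two carbons of the triple bond; C2 bears a methyl group and C8 the trifluoromethyl group. C3 thus has to meet the methyl-bearing carbon C2, and C1 has to meet C8. The product `CO[C:9](=O)[C@@H:3]1[C:2](C)=[C:8](C(F)(F)F)[CH2:1][N:6]1C` is drawn with a five-membered ring and with neither sign. Its ring runs from C3 through N6, C1, C8 and C2 back to C3, and the former triple bond C2-C8 is drawn there as a double bond, the former double bond C3-N6 as a single bond. C2 keeps its methyl group and C8 its trifluoromethyl group, C1 is now a ring methylene next to N6, and C3 has become a stereocentre.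

Following the reaction from the reactant end takes two conventions. By bond order is meant the Wiberg bond order in the IAO basis, by charge the IAO charge. Unless something else is named, barriers are counted from the complex of the two partners and given in electronic energy, in the gas phase, at B3LYP-D3(BJ)/def2-SVP. The atoms to look at are C3 with C2 and C1 with C8. In the calculation, at 1% of the stretch of the path in which the bonds change, the electronic energy at B3LYP-D3(BJ)/def2-SVP in the gas phase is 2.8 kcal/mol above the complex of the two partners, with C3-C2 at 2.86 Å (bond order 0.06), C1-C8 at 2.78 Å (0.06). The path runs in one stage. Where does the transition state lie? The transition state comes at 31% of the stretch of the path in which the bonds change. How high is the barrier at that point? The calculation arrives at a barrier that comes to 5.3 kcal/mol above the complex of the two partners, in electronic energy at B3LYP-D3(BJ)/def2-SVP in the gas phase. Beside it stands a barrier that comes to 6.2 kcal/mol above the complex of the two partners, in electronic energy at ωB97M-V/def2-TZVP//B3LYP-D3(BJ)/def2-SVP in the gas phase. How far have the two forming bonds come at the transition state? At the transition state the two forming bonds stand, on average, at 20% of their change in bond order; under 40% counts as early and over 60% as late, so it is early; the per cent of the stretch measures something else, the place on the way. What separates C3 from C2, and C1 from C8, on the product side of the transition state? At 75% of the stretch of the path in which the bonds change, the electronic energy at B3LYP-D3(BJ)/def2-SVP in the gas phase is 22.6 kcal/mol below the complex of the two partners, with C3-C2 at 1.98 Å (bond order 0.70), C1-C8 at 1.71 Å (0.85). The path goes on beyond the point at 75% of that stretch: the energy there is still 42.9 kcal/mol above the minimum at the product end of the path. The calculation gives a reaction energy of -65.5 kcal/mol between the minima at the two ends of the path, in electronic energy at B3LYP-D3(BJ)/def2-SVP in the gas phase.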